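On the left stands `C/[N+:2]([O-:4])=[CH:3]/C#N`. N2 carries a methyl group and the oxygen O4, and its neighbour C3 carries a cyano group and one hydrogen. The partner is `C[N:5]=[CH2:7]`, with a methyl group on N5 and a methylene end at C7. On the right stands `C[N:2]1[O:4][N:5](C)[CH2:7][C@H:3]1C#N`. Two bonds form, C3-C7 and O4-N5. C3-N2 drops to a single bond, and C7-N5 drops to a single bond. The product ring has five atoms: N2, O4, N5, C7 and C3.

As drawn, from left to right, this step is a 1,3-dipolar cycloaddition of a nitrone to an imine. This way round is one of two ways in which these two partners could add; calculation alone does not settle which way such partners take in an experiment.

A chemist planning this step wants one figure for its barrier, yet one saddle point can be quoted in several ways. How high is the barrier? In which kind of energy is that height given, and from which starting point is it counted? Where does the path end?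

Unless something else is named, barriers are counted from the separated molecules and given in electronic energy, in the gas phase, at ωB97M-V/def2-TZVP//B3LYP-D3(BJ)/def2-SVP. On that convention, the calculation arrives at a 28.2 kcal/mol barrier above the separated molecules, in electronic energy at ωB97M-V/def2-TZVP//B3LYP-D3(BJ)/def2-SVP in the gas phase.

Now the kinds of energy, one at a time. Zero-point energy is the vibrational energy that a molecule still holds at the very bottom of the temperature scale. With that term included, the step has a 29.7 kcal/mol barrier above the separated molecules, in electronic energy with zero-point energy at ωB97M-V/def2-TZVP//B3LYP-D3(BJ)/def2-SVP in the gas phase. Enthalpy comes next, with a 28.8 kcal/mol barrier above the separated molecules, in enthalpy at ωB97M-V/def2-TZVP//B3LYP-D3(BJ)/def2-SVP in the gas phase. Free energy brings a 42.2 kcal/mol barrier above the separated molecules, in free energy (harmonic, 1 atm) at ωB97M-V/def2-TZVP//B3LYP-D3(BJ)/def2-SVP in the gas phase. The treatment of low modes is the next choice, and it gives a 42.4 kcal/mol barrier above the separated molecules, in free energy (low modes after Grimme, 1 atm) at ωB97M-V/def2-TZVP//B3LYP-D3(BJ)/def2-SVP in the gas phase. The standard state is the last choice, with a 40.3 kcal/mol barrier above the separated molecules, in free energy (harmonic, 1 M) at ωB97M-V/def2-TZVP//B3LYP-D3(BJ)/def2-SVP in the gas phase and a 40.5 kcal/mol barrier above the separated molecules, in free energy (low modes after Grimme, 1 M) at ωB97M-V/def2-TZVP//B3LYP-D3(BJ)/def2-SVP in the gas phase.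

All of these figures start from the separated molecules. The two partners also form a complex, and the count can start there instead. From that complex, the computed step has a 30.5 kcal/mol barrier above the complex of the two partners, in electronic energy at ωB97M-V/def2-TZVP//B3LYP-D3(BJ)/def2-SVP in the gas phase. In free energy, the same starting point gives a 33.6 kcal/mol barrier above the complex of the two partners, in free energy (low modes after Grimme, 1 atm) at ωB97M-V/def2-TZVP//B3LYP-D3(BJ)/def2-SVP in the gas phase. How far apart do the two starting points lie on the geometry level? Counted from the complex of the two partners the barrier in electronic energy at B3LYP-D3(BJ)/def2-SVP in the gas phase is 3.8 kcal/mol higher than counted from the separated molecules. Keep basis-set superposition in mind: with a double-zeta basis, partners that sit close use each other's basis functions, so the complex and the saddle point both come out a few kcal/mol too low relative to the separated molecules.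

That leaves the far end of the path, the finished ring.

The step has a reaction energy that comes to 11.2 kcal/mol between the minima at the two ends of the path, in electronic energy at B3LYP-D3(BJ)/def2-SVP in the gas phase.

The step shows a reaction energy that comes to 3.6 kcal/mol between the minima at the two ends of the path, in electronic energy at ωB97M-V/def2-TZVP//B3LYP-D3(BJ)/def2-SVP in the gas phase. The path computed for this step runs through the endo saddle point.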